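`C1CCN(CCCOc2nc3c(s2)CCC[C:8]3=[O:7])CC1.[FeH2:5]<-1<-2(<-[C-]#[O+])<-[P:1](C(C)C)(CC[NH:6]2CC[P:4]1(C(C)C)C(C)C)C(C)C`

A: Start with what stays the same on both sides: the thiazole fused to its cyclohexane ring, the piperidine at the end of the propoxy chain, and H5a on iron.

B: And the step itself is `C1CCN(CCCOc2nc3c(s2)CCC[C:8]3=[O:7])CC1.[FeH2:5]<-1<-2(<-[C-]#[O+])<-[P:1](C(C)C)(CC[NH:6]2CC[P:4]1(C(C)C)C(C)C)C(C)C>>[FeH+:5]<-1<-2(<-[P:1](C(C)C)(CC[NH:6]2CC[P:4]1(C(C)C)C(C)C)C(C)C)<-[C-]#[O+].C1CCN(CCCOc2nc3c(s2)CCC[C@@H:8]3[O-:7])CC1`.

A: The step is the shift of a hydride from a pincer complex of iron to a carbonyl group, as far as the ion pair.

B: What sits on the metal besides H5a and H5b? At the start Fe5 bears carbon monoxide and an amine pincer with two diisopropylphosphino arms. The nitrogen N6 stands at the middle of that pincer, with an ethylene bridge to each of P1 and P4, and it carries H6 in both drawings.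

A: Energies and structures were computed with OrbMol v2, a neural network potential.

B: Which atoms move, then?

A: In the drawing C8-H5b forms while Fe5-H5b breaks. C8 is the ketone carbon, O7 its oxygen, and the thiazole ring is bonded to C8.

B: What does the drawing leave open? Are the two molecules apart at the start?

A: At the start the two drawn molecules lie together as one complex.

B: And the spin on iron?

A: The complex was computed as a singlet at all three points.

B: Where does the iron complex come from?

A: This is one step of the cycle, from a complex treated as formed.

B: Can we read the reactant form in detail?

A: No bond lengths are given for the start and the end, as too few were checked.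

B: Then the transition state. Which lengths belong to the moving hydrogen?

A: C8-H5b comes to 1.57 Å in the transition state, and Fe5-H5b measures 1.69 Å in the transition structure.

B: And the oxygen?

A: O7···H6 is 1.73 Å in the transition structure, and at the saddle point N6-H6 measures 1.04 Å. O7-C8 is 1.26 Å in the transition structure.

B: And the other contacts of the metal?

A: Fe5-N6 measures 2.06 Å in the transition state. Fe5-P1 is 2.21 Å at the saddle, and Fe5-P4 is 2.21 Å in the transition structure. At the transition state Fe5-H5a reads 1.53 Å.

B: What does the end drawing add?

A: Iron now carries a positive charge, O7 a negative charge, and C8 is drawn as a stereocentre.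

B: Do the partners part in the product form?

A: The step ends at an ion pair, in which O7 is held by H6 on N6.

B: And H5b, does it leave the metal entirely?

A: At the end H5b still bridges to Fe5, a contact that is not drawn.

B: On to the energies.

A: OrbMol v2 approximates ωB97M-V/def2-TZVPD; a small network trained at that level on similar steps corrected its electronic energies.

B: Anything left aside?

A: Zero-point energy is missing from the electronic energies, and a hydrogen moves in this step. Barriers count from the starting form, in gas-phase electronic energy. The forward step takes a climb of 9.6 kcal/mol to the saddle point. The barrier starts from one arrangement and conformer of the partners, and a lower one is not ruled out.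

B: And the end of the step?

A: Counted from the start, the final form is 7.2 kcal/mol higher.

B: How firm is that picture?

A: In one direction, forward or back, the barrier lies near the error of the method.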